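`COC(=O)c1ccc([C:5]#[N+:4][CH-:1][C:9](C)=[CH2:2])cc1>>COC(=O)c1ccc([C:5]2=[N:4][CH:1]=[C:9](C)[CH2:2]2)cc1`

`C[C:9](=[CH2:2])[CH-:1][N+:4]#[C:5]c1ncco1>>C[C:9]1=[CH:1][N:4]=[C:5](c2ncco2)[CH2:2]1`

Each of the two reactions drawn here, read from left to right, is a 1,5-electrocyclisation of a C-vinyl nitrile ylide.

Same in both the 4-(methoxycarbonyl)phenyl member and the oxazol-2-yl member: the reacting skeleton, a chain of five atoms running C5, N4, C1, C9, C2. C5 is triple-bonded to N4, which carries the formal plus charge. C1 carries the formal minus charge and one hydrogen. C9 bears a methyl group and is double-bonded to C2, a methylene end. In each reaction the two ends of the chain meet: C5-C2 forms, closing a five-membered ring of C5, N4, C1, C9 and C2. No bond breaks as drawn. C1-C9 rises to a double bond, C9-C2 drops to a single bond, and C5-N4 is drawn triple on the left and double on the right. Both products are neutral, with no formal charges left, and C2 is the one ring atom carrying two hydrogens.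

The one change is the group on C5: it sits directly on an atom of the new bond. In the 4-(methoxycarbonyl)phenyl member that group is a benzene ring joined to C5, with a methyl ester at the opposite ring position. In the oxazol-2-yl member it is a five-membered oxazole ring joined to C5 through the carbon between its oxygen and its nitrogen. Each group stays on C5 in the product, its own bonds drawn alike on both sides.

No lower barrier is named where the two lie within 1.0 kcal/mol; a barrier means, for both members, the height above the reactant at its lowest located minimum; the numbers compared are electronic energies at B3LYP-D3(BJ)/def2-SVP; one set of geometries, from the gas phase, serves both media.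

In the gas phase the barrier is 12.6 kcal/mol for the 4-(methoxycarbonyl)phenyl member and 14.6 kcal/mol for the oxazol-2-yl member: the two lie 2.0 kcal/mol apart, and the 4-(methoxycarbonyl)phenyl member has the lower barrier.

In a conductor-like polarizable continuum model of toluene one finds a barrier of 12.7 kcal/mol for the 4-(methoxycarbonyl)phenyl member and of 14.1 kcal/mol for the oxazol-2-yl member: the 4-(methoxycarbonyl)phenyl member has the lower barrier, by 1.4 kcal/mol.

Between the gas phase and the conductor-like model of toluene the two barriers move by +0.1 kcal/mol (the 4-(methoxycarbonyl)phenyl member) and -0.5 kcal/mol (the oxazol-2-yl member); with its sign, as the oxazol-2-yl member's barrier less the 4-(methoxycarbonyl)phenyl member's, the gap reads +2.0 kcal/mol and then +1.4 kcal/mol: a move of 0.6 kcal/mol.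

Among 117 counted pairs that 104 reactions of the class form, a gap moves by 0.1 kcal/mol in the median where a barrier moves by 0.2 kcal/mol (sizes alone), and by 0.3 kcal/mol or less in eight pairs of ten; 58 of the pairs have a gap that is called in the gas phase: in the conductor-like model of toluene the order is kept in 54 of these, turned round in none and too close to call in 4; this pair is one of those counted.

When a further pair of the class is taken up, take the gap in the gas phase as the estimate of the gap in the conductor-like model of toluene, usually to within 0.3 kcal/mol; the barriers themselves move at least twice as far: 0.2 kcal/mol in the median against 0.1 kcal/mol; how true the continuum model is lies outside these numbers.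

Here the gap moves by 0.6 kcal/mol, which is beyond the allowance of 0.3 kcal/mol; the 4-(methoxycarbonyl)phenyl member has the lower barrier in the gas phase and in the conductor-like model of toluene alike: the order holds.

How often such an estimate holds was counted on some computed cases of the class; for further cases it may hold less often.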